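The forecaster thought of the ring on the right of the arrow before anything else. The step as drawn: `[CH:2]#[N+:7][NH-:4].c1ccc(C[C:1]#[CH:8])nc1>>c1ccc(C[c:1]2[cH:2][n:7][nH:4][cH:8]2)nc1`. As drawn, from left to right, this step is a 1,3-dipolar cycloaddition of a nitrile imine to an alkyne. Partner A is `[CH:2]#[N+:7][NH-:4]`, which bears C2, N4 and N7, and partner B is `[CH:8]#[C:1]Cc1ccccn1`, which bears C1 and C8.

Reading the drawing: C2 sits at the carbon end of partner A and N4 at its nitrogen end, with N7 between them. In partner B, C1 is the inner alkyne carbon, joined through a methylene group to the pyridine ring, and C8 is the terminal alkyne carbon. C2-C1 forms and N4-C8 forms in the same step. The product carries a five-membered ring with two adjacent nitrogen atoms, and the pyridine ring stays attached through its methylene link.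

The forecaster reasoned that closing that ring should be strongly exothermic and that the transition state should sit early with both forming bonds long. It reasoned that the carbon end of partner A would be the more nucleophilic terminus and that C8 would be the more accessible alkyne carbon. The forecaster concluded that the carbon-carbon distance would be shorter than the nitrogen-carbon one. The forecaster judged that partner A would be small and fairly reactive, that the alkyne would be unactivated, and that the cost of distortion would dominate the barrier. The forecaster also guessed a figure for the barrier and a figure for each forming distance.

Now the calculation, geometry first. The optimised structure has C2-C1 measuring 2.30 Å at the transition state. The forecast of 2.25 Å for C2-C1 was 0.05 Å too short, which counts as a hit. On the nitrogen side, the same structure has N4-C8 measuring 2.43 Å. The forecast of 2.45 Å for N4-C8 was 0.02 Å too long, which counts as a hit. For scale, the two bonds come to C2-C1 measuring 1.42 Å at the product end of the path and N4-C8 measuring 1.36 Å.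

How far have the new bonds come? Charges are IAO charges and bond orders are Wiberg bond orders in the IAO basis, at B3LYP-D3(BJ)/def2-SVP. The calculation has a C2-C1 bond order of 0.24 at the transition state and an N4-C8 bond order of 0.21. As shares of the whole change, C2-C1 stands at 18% of its change in bond order, and N4-C8 stands at 16% of its change in bond order. C2-C1 and N4-C8 are about equally far along at the transition state. The blind forecast that the transition state would be early holds: this is an early transition state. The path runs in one stage.

C2-N7 and C1-C8 are the triple bonds of the two partners as drawn, and in the product each of them sits in the ring. Their computed values are a C2-N7 bond order of 2.15 at the transition state and a C1-C8 bond order of 2.63.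

Where do the two partners stand in charge at that point? Partner A has given up 0.04 e of charge at the transition state, and partner B has taken up 0.04 e of charge at the transition state. On C2 the path starts with a charge of -0.22 e on C2 at the reactant end of the path and reaches a charge of -0.14 e on C2 at the transition state. On N4 it starts with a charge of -0.45 e on N4 at the reactant end of the path and reaches a charge of -0.36 e on N4 at the transition state.

How do the frontier orbitals of the two partners line up? The calculation places the HOMO of partner A at -6.5 eV at B3LYP-D3(BJ)/def2-SVP and the LUMO of partner A at -0.7 eV at B3LYP-D3(BJ)/def2-SVP. For partner B it places the HOMO of partner B at -7.0 eV at B3LYP-D3(BJ)/def2-SVP and the LUMO of partner B at -0.9 eV at B3LYP-D3(BJ)/def2-SVP. Across the pair, the gap from the HOMO of partner B to the LUMO of partner A at B3LYP-D3(BJ)/def2-SVP, 6.3 eV, is larger than the gap from the HOMO of partner A to the LUMO of partner B at B3LYP-D3(BJ)/def2-SVP, 5.6 eV.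

On to the energies. For these, here the level is ωB97M-V/def2-TZVP//B3LYP-D3(BJ)/def2-SVP in the gas phase, energies are told in electronic energy and a barrier is measured from the separated molecules, save where something else is named. The whole step comes with a -109.7 kcal/mol reaction energy at ωB97M-V/def2-TZVP//B3LYP-D3(BJ)/def2-SVP in the gas phase, in electronic energy, between the separate, relaxed molecules of the two sides.

Two continuum media are worth keeping on record for the climb. Going from the gas phase to the SMD (solvation model based on density) continuum model of acetonitrile at B3LYP-D3(BJ)/def2-SVP, in electronic energy, raises the barrier, counted from the separated molecules, by 1.4 kcal/mol. Going from the gas phase to a conductor-like polarizable continuum model of toluene at B3LYP-D3(BJ)/def2-SVP, in electronic energy, raises the barrier, counted from the separated molecules, by 1.3 kcal/mol.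

The barrier itself comes last, with all the levels side by side. On the geometries optimised at B3LYP-D3(BJ)/def2-SVP, the saddle point's and those of the minima on both sides, the barrier in electronic energy above the separated molecules in the gas phase comes to 6.7 kcal/mol at B3LYP-D3(BJ)/def2-SVP, 11.2 kcal/mol at B3LYP/6-31G(d), 9.9 kcal/mol at ωB97X-D/6-311+G(d,p), 9.4 kcal/mol at ωB97X-D/def2-SVP and 9.8 kcal/mol at ωB97M-V/def2-TZVP. The blind forecast of 15.0 kcal/mol for the barrier in electronic energy above the separated molecules at ωB97M-V/def2-TZVP//B3LYP-D3(BJ)/def2-SVP in the gas phase was 5.2 kcal/mol too high.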